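Ethanol `CCO` and the methoxy enamine `C=C(N)OC` react as `C=[C:3](N)[O:9]C.C[CH2:4][OH:1]>>C[CH:4]=[O:1].C[OH:9].C=[CH:3]N`. How high is the barrier, and how long are the five forming and breaking bonds H4-C3, H1-O9, C4-H4, O1-H1 and C3-O9 at the transition state? The answer is wanted in the following convention. The RGD1 data set reports no path followed from this saddle point at a DFT level; it assigned the saddle point to this reaction with a trained classifier. The saddle point and the energies are the set's: electronic energies at B3LYP-D3/TZVP in the gas phase, each side as the set optimised it, each molecule on its own. Ours, at B3LYP-D3(BJ)/def2-SVP on the set's geometries, are the bond orders (Wiberg, IAO basis) and the IAO charges.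

Which bonds change? The drawn structures answer this. In the reactants H4 is bonded to C4 and H1 to O1, both in the alcohol, and the methoxy oxygen O9 is bonded to C3. In the products the former H4 is bonded to C3 and the former H1 to O9. Two bonds form, H4-C3 and H1-O9. Three bonds break, C4-H4, O1-H1 and C3-O9. The products are acetaldehyde, methanol and vinylamine.

What shape does the transition state have? The reacting atoms C3, H4, C4, O1, H1 and O9 close a ring of six atoms.

What would one expect for the barrier? The forecaster reasoned that the lone pair of the amino group would make C3 less willing to accept H4 as a hydride. It also thought that the same group should ease the departure of the methoxy group. With charge separation and no catalyst to organise the hydride, the forecaster expected a demanding step.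

What would one expect for the geometry? The forecaster reasoned that C3-O9 should be stretched but not cleaved, since O9 would have to stay close enough to receive H1. The proton between the two oxygens was expected near its midpoint.

How high is the climb? The calculation gives a barrier of 62.0 kcal/mol above the separate reactants. On this energy, the blind forecast of 40.0 kcal/mol for the barrier lies 22.0 kcal/mol under the calculated value. The balance of the two sides comes out as a reaction energy of 8.5 kcal/mol. The way back has a 53.5 kcal/mol reverse barrier above the separate products.

How far has each bond changed at the saddle point? The optimised structure shows lengths of 1.52 Å for H4-C3 and 1.36 Å for H1-O9 and 1.20 Å for C4-H4 and 1.09 Å for O1-H1 and 2.24 Å for C3-O9 at the transition state. For the carbon-oxygen bond: the forecast of 1.95 Å for C3-O9 is 0.29 Å shorter than the calculated value. The forecast of 1.25 Å for H1-O9 is 0.11 Å shorter than the calculated value and counts as a hit. In shares of bond order, C3-O9 has made 80% of its change in bond order, and H1-O9 has made 37% of its change in bond order. For the hydrogen handed from carbon to carbon, C4-H4 and H4-C3 are about equally far along at the transition state.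

In short: a barrier of 62.0 kcal/mol above the separate reactants at B3LYP-D3/TZVP; H4-C3 at 1.52 Å and H1-O9 at 1.36 Å and C4-H4 at 1.20 Å and O1-H1 at 1.09 Å and C3-O9 at 2.24 Å at the transition state. A second calculation, at the more reliable ωB97M-V/def2-TZVP//B3LYP-D3(BJ)/def2-SVP and with each molecule at its lowest located minimum, gives this step a forward barrier of 74.6 kcal/mol and a reaction energy of +13.8 kcal/mol.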